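As drawn, the reactant `N/[C:3](O)=[C:7](\N)[C:6](=[O:9])[CH3:4]` is a chain of three carbons, C3, C7 and C6. C3 carries an amino group and a hydroxyl group, C7 carries a second amino group, and C6 is a carbonyl carbon bound to O9 and to the methyl carbon C4. In the product `N[C@@:3](O)([C:7](N)=[C:6]=[O:9])[CH3:4]` the methyl group stands on C3, and C7, C6 and O9 are drawn as a cumulated unit.

Which bonds must change? C4-C3 forms and C4-C6 breaks. C3-C7 drops to a single bond, while C7-C6 rises to a double bond. At the transition state the atoms C4, C3, C7 and C6 make a four-membered ring, and O9 stands outside it.

What would one expect from the structures alone? The forecaster reasoned that a methyl group has no lone pair and no pi system to help it bridge two carbons, so the migration should be costly. It reasoned that the amino and hydroxyl groups on C3 and the carbonyl at C6 should ease the shift without removing the penalty of the tight ring. The forecaster thought that the product gives up a conjugated system for a ketene and an isolated saturated carbon, so the step should run uphill and the transition state should be late. The forecaster argued that the carbonyl could take up the departing electron pair at the outset, so C4-C6 should change before C4-C3. It expected a single transition state on a path of one stage.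

Two conventions are needed for what comes next: barriers are counted from the minimum at the reactant end of the path; unless something else is named they are given in electronic energy, in the gas phase, at B3LYP-D3(BJ)/def2-SVP, and bond orders are Wiberg bond orders in the IAO basis.

How high is the top of the path? For this methyl shift the calculation gives a barrier of 72.7 kcal/mol in electronic energy above the minimum at the reactant end of the path at B3LYP-D3(BJ)/def2-SVP in the gas phase. A second treatment on the same geometry yields a barrier of 72.3 kcal/mol in electronic energy above the minimum at the reactant end of the path at ωB97M-V/def2-TZVP//B3LYP-D3(BJ)/def2-SVP in the gas phase. On the height, the blind forecast of 58.0 kcal/mol for the barrier in electronic energy above the minimum at the reactant end of the path at B3LYP-D3(BJ)/def2-SVP in the gas phase lies 14.7 kcal/mol under the calculated value.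

Where do the two bonds of the methyl carbon stand at that top? The thing to look at is C4 between its two partners: at 50% of the stretch of the path in which the bonds change the electronic energy at B3LYP-D3(BJ)/def2-SVP in the gas phase is 72.7 kcal/mol above the minimum at the reactant end of the path, with C4-C3 at 2.16 Å (bond order 0.39), C4-C6 at 2.10 Å (0.36).

Where in the course of the bond changes does this saddle point fall? The blind forecast that the transition state would be late does not hold: judged by how far the bond changes have come, the transition state is central.

What remains to be looked at on the way to the product is the contact of C4 with C6 and the new link to C3. Close to the product end, at 99% of the stretch of the path in which the bonds change the electronic energy at B3LYP-D3(BJ)/def2-SVP in the gas phase is 46.4 kcal/mol above the minimum at the reactant end of the path, with C4-C3 at 1.68 Å (bond order 0.91), C4-C6 at 2.41 Å (0.03).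

Is there a resting place anywhere between the two ends? As to the number of stages, the blind forecast that the path would run in one stage holds: the path runs in one stage.

Which of the two methyl bonds changes ahead of the other? Regarding the sequence: the forecast that C4-C6 would change before C4-C3 along the path has the numbers leaning for it: the bond orders at the transition state put the breaking of C4-C6 ahead, though the lead is not large enough on every measure for a firm call.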